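`C[N:6]([Cl:4])[B-:5]1([CH:7]2OCCO2)OCCO1`

Start with the bonds C7-N6, C7-B5 and N6-Cl4, and find them in this drawing: `C[N:6]([Cl:4])[B-:5]1([CH:7]2OCCO2)OCCO1>>C[N:6]([B:5]1OCCO1)[CH:7]1OCCO1.[Cl-:4]`. C7-N6 forms. C7-B5 breaks. N6-Cl4 breaks. As drawn, from left to right, this step is a shift of carbon from boron to nitrogen with loss of chloride.

Look at the reactant with me. B5 carries the formal negative charge, and it holds N6, C7 and the two oxygens of a ring. N6 bears a methyl group and Cl4. C7 stands in a ring of its own, between two oxygens. Each of the two rings has five members. On the product side, you find C7 on N6, a neutral B5 still joined to N6, and a free chloride ion.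

So how high is the barrier of this step? And when you say "the barrier", what do you mean: which kind of energy, counted from where, at which level? Does the number move when you change the kind of energy? Does it move when you change the level? Keep these questions open, and we will take them one at a time.

Let us agree on the terms: unless something else is named, barriers are counted from the minimum at the reactant end of the path and given in electronic energy, in a conductor-like polarizable continuum model of tetrahydrofuran, at ωB97M-V/def2-TZVP//B3LYP-D3(BJ)/ma-def2-SVP (with p functions on hydrogen); the geometries were optimised in that medium too. For this saddle point, the calculation finds a barrier of 21.0 kcal/mol in electronic energy above the minimum at the reactant end of the path at ωB97M-V/def2-TZVP//B3LYP-D3(BJ)/ma-def2-SVP (with p functions on hydrogen) in a conductor-like polarizable continuum model of tetrahydrofuran.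

Now change one thing at a time, beginning with the kind of energy. Zero-point energy is the vibrational energy that a molecule keeps even at absolute zero. Put that term in and you have a barrier of 20.2 kcal/mol in electronic energy with zero-point energy above the minimum at the reactant end of the path at ωB97M-V/def2-TZVP//B3LYP-D3(BJ)/ma-def2-SVP (with p functions on hydrogen) in a conductor-like polarizable continuum model of tetrahydrofuran. What about enthalpy? There you get a barrier of 20.1 kcal/mol in enthalpy above the minimum at the reactant end of the path at ωB97M-V/def2-TZVP//B3LYP-D3(BJ)/ma-def2-SVP (with p functions on hydrogen) in a conductor-like polarizable continuum model of tetrahydrofuran. And free energy? The harmonic treatment brings a barrier of 20.5 kcal/mol in free energy (harmonic, 1 atm) above the minimum at the reactant end of the path at ωB97M-V/def2-TZVP//B3LYP-D3(BJ)/ma-def2-SVP (with p functions on hydrogen) in a conductor-like polarizable continuum model of tetrahydrofuran. Treat the low modes differently, and you read a barrier of 20.3 kcal/mol in free energy (low modes after Grimme, 1 atm) above the minimum at the reactant end of the path at ωB97M-V/def2-TZVP//B3LYP-D3(BJ)/ma-def2-SVP (with p functions on hydrogen) in a conductor-like polarizable continuum model of tetrahydrofuran. Now change the standard state. The harmonic treatment then gives a barrier of 20.5 kcal/mol in free energy (harmonic, 1 M) above the minimum at the reactant end of the path at ωB97M-V/def2-TZVP//B3LYP-D3(BJ)/ma-def2-SVP (with p functions on hydrogen) in a conductor-like polarizable continuum model of tetrahydrofuran. With the low modes treated the other way, you arrive at a barrier of 20.3 kcal/mol in free energy (low modes after Grimme, 1 M) above the minimum at the reactant end of the path at ωB97M-V/def2-TZVP//B3LYP-D3(BJ)/ma-def2-SVP (with p functions on hydrogen) in a conductor-like polarizable continuum model of tetrahydrofuran.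

Next, hold the geometries and change the level instead. What does each one give? On the geometries optimised at B3LYP-D3(BJ)/ma-def2-SVP (with p functions on hydrogen), the saddle point's and those of the minima on both sides, the barrier in electronic energy above the minimum at the reactant end of the path in a conductor-like polarizable continuum model of tetrahydrofuran comes to 8.2 kcal/mol at B3LYP-D3(BJ)/ma-def2-SVP (with p functions on hydrogen), 11.2 kcal/mol at B3LYP-D3(BJ)/def2-TZVP, 18.1 kcal/mol at ωB97X-D/def2-TZVP and 21.0 kcal/mol at ωB97M-V/def2-TZVP.

And where does the step lead, once you are over the saddle point? The step shows a reaction energy that comes to -73.3 kcal/mol in electronic energy between the minima at the two ends of the path at ωB97M-V/def2-TZVP//B3LYP-D3(BJ)/ma-def2-SVP (with p functions on hydrogen) in a conductor-like polarizable continuum model of tetrahydrofuran. The same step carries a reaction energy that comes to -81.0 kcal/mol in electronic energy between the minima at the two ends of the path at B3LYP-D3(BJ)/ma-def2-SVP (with p functions on hydrogen) in a conductor-like polarizable continuum model of tetrahydrofuran.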